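I start with what is drawn. There are two cations, `[CH2:6]=[CH:3][C+]([CH:7]=[CH2:9])C(C)(C)C` and `[CH2:6]=[CH:3][C+](F)[CH:7]=[CH2:9]`. Each has a central carbon that holds the formal charge and carries one group. In one member that group is tert-butyl, in the other fluoro. That is the one change. Two vinyl arms hang on the same central carbon: C3 and C6 on one side, C7 and C9 on the other. I write out the step: `CC(C)(C)[C+]([CH:3]=[CH2:6])[CH:7]=[CH2:9]>>CC(C)(C)C1=[CH:7][CH2:9][CH2:6][CH+:3]1`. The tips of the arms join, so C6-C9 forms. C6-C3 drops to a single bond. C7-C9 drops to a single bond, and the bond from the central carbon to C7 rises to a double bond. The product ring has five atoms. The central carbon gets no new bond and keeps its three neighbours. The group therefore sits next to C3 and C7, and the new bond lies at the tips of the arms.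

What should the group do to the closure? The forecaster reasoned that fluorine would feed a lone pair into the empty orbital of the open cation. It reasoned that this would stabilize the reactant. It expected positive charge to move away from the central carbon during closure, and it expected that stabilization to be largely lost. The barrier from the fluorine-stabilized reactant should then be raised. The tert-butyl group was thought to be a much weaker donor with less to give up on closure. The forecaster expected the tert-butyl member to have the lower barrier. It also expected a definite gap between the two members, coming from the lost stabilization of the fluorine.

Energies are given in electronic energy at ωB97M-V/def2-TZVP//B3LYP-D3(BJ)/def2-SVP in the gas phase, unless something else is named, and a barrier is counted from the reactant at its lowest located minimum. On the order of the two barriers: the blind forecast that the tert-butyl member would have the lower barrier holds: the barrier in electronic energy above the reactant at its lowest located minimum at ωB97M-V/def2-TZVP//B3LYP-D3(BJ)/def2-SVP in the gas phase for the tert-butyl member, 6.7 kcal/mol, is lower than that for the fluoro member, 16.0 kcal/mol. The gap comes next: the blind forecast of 6.0 kcal/mol for the gap by which the tert-butyl member would lie below the other, both barriers taken in electronic energy above the reactant at its lowest located minimum at ωB97M-V/def2-TZVP//B3LYP-D3(BJ)/def2-SVP in the gas phase, came out 3.3 kcal/mol too small. Side by side, the barrier in electronic energy above the reactant at its lowest located minimum at ωB97M-V/def2-TZVP//B3LYP-D3(BJ)/def2-SVP in the gas phase of the fluoro member lies 9.3 kcal/mol above that of the tert-butyl member.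

Each member now has a transition state for me to look at. I take the new bond, C6-C9. C6-C9 at the transition state of the fluoro member, 2.17 Å, is shorter than that bond at the transition state of the tert-butyl member, 2.22 Å. That bond joins two atoms, and I want their charges. The charges are IAO charges and the bond orders are of Wiberg's kind, in the IAO basis, at B3LYP-D3(BJ)/def2-SVP. The two members are about the same in the charge on C6 and the charge on C9, all at the transition state. Now I ask where each saddle point stands on the path. The transition state is early in both members.

Where does the step end? The reaction energy in electronic energy between the separate, relaxed molecules of the two sides at ωB97M-V/def2-TZVP//B3LYP-D3(BJ)/def2-SVP in the gas phase for the tert-butyl member, -22.2 kcal/mol, is lower than that for the fluoro member, -10.1 kcal/mol.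

I take one last look at the barriers. The barrier in electronic energy above the reactant at its lowest located minimum at B3LYP-D3(BJ)/def2-SVP in the gas phase for the fluoro member, 18.7 kcal/mol, is higher than that for the tert-butyl member, 7.8 kcal/mol.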